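The bonds to be made and broken are read from `O=c1o[cH:2][cH:3][cH:6][cH:1]1.COC(=O)[C:9](Cl)=[CH2:8]>>COC(=O)[C@@:9]1(Cl)[C@H:1]2C(=O)O[C@H:2]([CH:3]=[CH:6]2)[CH2:8]1`. The step drawn here, read from left to right, is a Diels-Alder reaction of a 2-pyrone with an alkene. Two bonds form, C1-C9 and C2-C8, and the drawing breaks none. The pyrone is a six-membered unsaturated lactone, with a carbonyl carbon and a ring oxygen side by side in its ring. C1 is the ring carbon bonded to that carbonyl carbon, and C2 is the ring carbon bonded to the ring oxygen; each bears one hydrogen. C3 and C6 lie between them, each also bearing one hydrogen. In the alkene, C8 is a methylene end, and C9 bears a chlorine atom and a methyl ester group. C9-C8 drops to a single bond. C1-C6 and C3-C2 each drop to a single bond, and C6-C3 rises to a double bond. The product is bicyclic: a new six-membered carbocycle runs through C1, C9, C8, C2, C3 and C6, and the lactone unit bridges C1 and C2. C9 now bears chlorine, the ester group, C1 and C8, and C1, C2 and C9 are drawn with defined configuration. Geometries from B3LYP-D3(BJ)/def2-SVP; on them electronic energies in the gas phase, barriers from the separated molecules. The barrier of this step: 18.5 kcal/mol at M06-2X/def2-TZVP; 18.9 kcal/mol at ωB97M-V/def2-TZVP; the move, +0.4 kcal/mol. For that change the class's median is +0.1 kcal/mol over 180 steps computed alike; eight of ten lie between -0.3 kcal/mol and +0.4 kcal/mol; this step lies at the upper edge of that span. In the median the class hardly moves, by +0.1 kcal/mol: what matters is the allowance; for a next step of this class computed alike, add the class's median to its barrier at M06-2X/def2-TZVP and allow 0.4 kcal/mol either way for the barrier at ωB97M-V/def2-TZVP: the sum lay that near in eight of ten or more of the steps counted. For this step the sum of 18.5 kcal/mol and the median is 18.6 kcal/mol; the barrier at ωB97M-V/def2-TZVP is 18.9 kcal/mol, 0.3 kcal/mol away, within the allowance; without the median the distance is 0.4 kcal/mol. This step is not among the 180 steps counted.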